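Which groups sit on or next to the reacting atoms? The step is drawn as `C[N:4]=[N+:7]=[N-:5].C[C:3]#[C:9]c1ccc(C#N)cc1>>C[n:4]1[n:7][n:5][c:3](C)[c:9]1-c1ccc(C#N)cc1`. The step drawn here, read from left to right, is a 1,3-dipolar cycloaddition of an azide to an alkyne.

What does the azide carry? Its three nitrogens form the chain N4, N7, N5, with a double bond drawn between each neighbouring pair. A methyl group sits on N4. The central atom N7 bears the formal positive charge. N5, at the other end of the chain, bears the formal negative charge and carries no substituent.

What does the alkyne carry? C3 and C9 are joined by the triple bond. C3 bears a methyl group. C9 bears a phenyl ring, and that ring has a cyano group para to the alkyne. The two alkyne carbons therefore carry different groups, as the two ends of the azide do.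

Which end of the azide meets which alkyne carbon? The drawing joins the methyl-bearing N4 to the aryl-bearing C9: N4-C9 forms. The unsubstituted N5 meets the methyl-bearing C3: N5-C3 forms.

What is new in the product? It holds a five-membered ring of three nitrogens and two carbons, drawn aromatic. N5 now has a carbon neighbour, and N4 now bears a ring carbon beside its methyl group.

The geometries come from B3LYP-D3(BJ)/def2-SVP; the barriers, electronic energies in the gas phase, count from the complex of the two partners.

From B3LYP-D3(BJ)/def2-SVP to B3LYP-D3(BJ)/def2-TZVP this step's barrier goes from 21.6 kcal/mol to 23.5 kcal/mol: by +1.9 kcal/mol.

Its class, 34 steps computed alike, has a median of +2.0 kcal/mol for that change, with eight of ten from +1.6 kcal/mol to +2.3 kcal/mol: this step lies inside that span.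

What carries over to a next step computed alike is the barrier at B3LYP-D3(BJ)/def2-SVP plus the class's median, with an allowance of 0.4 kcal/mol, as an estimate of the barrier at B3LYP-D3(BJ)/def2-TZVP: in the class itself that held for eight of ten or more of the steps.

This step's own two misses: 1.9 kcal/mol with nothing added, 0.1 kcal/mol with the median added (23.6 kcal/mol against 23.5 kcal/mol); the second is within the allowance.

The 34 steps counted do not include this step.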